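Bonds to make and bonds to break: in `COc1cc[c:1]([O:2]/[C:3](C(F)(F)F)=[N:6]/C)cc1>>COc1cc[c:1]([N:6](C)[C:3](C(F)(F)F)=[O:2])cc1`, C1-N6 forms and C1-O2 breaks. What is C1? It is the ring carbon para to the methoxy group, and it carries O2 on the left of the arrow and N6 on the right. So you are watching the aryl ring change its partner, from an oxygen to a nitrogen.

Where is that nitrogen in the reactant? Walk along the structure from the ring and you meet C1, then O2, then C3, then N6, and N6 carries a methyl group. The oxygen and the nitrogen are both attached to C3, so the aryl ring stays within one small stretch of the molecule.

What happens at C3 itself? It keeps O2, N6 and the trifluoromethyl group on both sides of the arrow, and its bonds to the two heteroatoms swap their character. O2-C3 rises to a double bond, and C3-N6 drops to a single bond. The reactant is an imidate, and the product is a tertiary amide.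

Now count neighbours, which is a quick check on any drawing. In the reactant, O2 has two neighbours, C1 and C3, and N6 has two, C3 and the methyl carbon. In the product, O2 has one neighbour, C3, and N6 has three, C1, C3 and the methyl carbon. The methoxy group and the trifluoromethyl group keep all of their bonds.

How high is the pass that the aryl ring has to cross?

Energies are electronic, at B3LYP-D3(BJ)/def2-SVP; the barrier is counted from the minimum at the reactant end of the path; each number in a solvent rests on single points at the gas-phase geometries and is set against the gas phase; 0.5 kcal/mol or less counts as about the same.

For this passage of the aryl ring from O2 to N6, the calculation finds a barrier of 45.6 kcal/mol in the gas phase.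

In acetonitrile the conductor-like model lowers the barrier by 0.4 kcal/mol and SMD lowers it by 0.6 kcal/mol: the first counts as about the same as in the gas phase.

In toluene the conductor-like model lowers the barrier by 0.2 kcal/mol and SMD lowers it by 0.7 kcal/mol: the first counts as about the same as in the gas phase.

Between the two solvents in the conductor-like model the barrier differs by 0.2 kcal/mol, which counts as about the same.

The charges are IAO charges.

The labelled atoms are C1, the ring carbon, O2, the oxygen on that carbon in the reactant, C3, the carbon that bears the trifluoromethyl group, and N6, the nitrogen that bears the methyl group; at them C1-N6 forms, C1-O2 breaks, O2-C3 rises to a double bond and C3-N6 drops to a single bond.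

At the transition state the labelled atoms bear about as much charge, signs aside, as at the reactant end of the path.

In every 100 steps computed alike whose labelled atoms bear about as much charge, signs aside, at the transition state, acetonitrile in the conductor-like model lowers the barrier in 46, raises it in 18 and leaves it about the same in 36: this step belongs to the 36 with about the same barrier; in SMD acetonitrile lowers this step's barrier.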